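In `CO[B:8](OC)[CH2:7]/[CH:2]=[CH:1]/OC(C)C` the boron atom B8 carries two methoxy groups and is bonded to the methylene carbon C7. C7 is bonded to C2, and C2 is double-bonded to C1, which carries the isopropoxy group. In `CO[B:8](OC)[C@@H:1](OC(C)C)[CH:2]=[CH2:7]` B8 and its two methoxy groups stand on C1, the carbon that bears the isopropoxy group, and C2 is double-bonded to C7, now a methylene end. Reading across the two drawings, B8-C1 forms and B8-C7 breaks, while C7-C2 rises to a double bond and C2-C1 drops to a single bond. As drawn, from left to right, this step is a 1,3-borotropic shift of an allylboron compound.

How high does the saddle point of this step lie, and what does the word barrier refer to? One saddle point can be quoted as several numbers, each correct on its own terms. Which kind of energy is meant, and from which starting point is it counted?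

As a convention for what comes next, the level is ωB97M-V/def2-TZVP//B3LYP-D3(BJ)/def2-SVP in the gas phase, the energies are given in electronic energy and a barrier is counted from the reactant at its lowest located minimum, unless something else is named. On that footing the calculation finds a barrier that comes to 42.5 kcal/mol above the reactant at its lowest located minimum, in electronic energy at ωB97M-V/def2-TZVP//B3LYP-D3(BJ)/def2-SVP in the gas phase.

Bare electronic energy is where the ladder of kinds begins. With the zero-point correction, the step shows a barrier that comes to 41.6 kcal/mol above the reactant at its lowest located minimum, in electronic energy with zero-point energy at ωB97M-V/def2-TZVP//B3LYP-D3(BJ)/def2-SVP in the gas phase. As for the shift itself, going from electronic energy to electronic energy with zero-point energy at B3LYP-D3(BJ)/def2-SVP in the gas phase moves the barrier, counted from the reactant at its lowest located minimum, by 0.9 kcal/mol: the two values count as about the same.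

The enthalpy of activation is the enthalpy of the transition state minus the enthalpy of the reactant. This quantity comes out as a barrier that comes to 40.9 kcal/mol above the reactant at its lowest located minimum, in enthalpy at ωB97M-V/def2-TZVP//B3LYP-D3(BJ)/def2-SVP in the gas phase. On the shift, going from electronic energy to enthalpy at B3LYP-D3(BJ)/def2-SVP in the gas phase lowers the barrier, counted from the reactant at its lowest located minimum, by 1.6 kcal/mol.

Free energy is the next rung, beginning with harmonic modes, and there the step has a barrier that comes to 44.1 kcal/mol above the reactant at its lowest located minimum, in free energy (harmonic, 1 atm) at ωB97M-V/def2-TZVP//B3LYP-D3(BJ)/def2-SVP in the gas phase. For this kind, going from electronic energy to free energy (harmonic, 1 atm) at B3LYP-D3(BJ)/def2-SVP in the gas phase raises the barrier, counted from the reactant at its lowest located minimum, by 1.6 kcal/mol. With the other standard state, the step shows a barrier that comes to 44.1 kcal/mol above the reactant at its lowest located minimum, in free energy (harmonic, 1 M) at ωB97M-V/def2-TZVP//B3LYP-D3(BJ)/def2-SVP in the gas phase. The treatment of the low modes then yields a barrier that comes to 43.0 kcal/mol above the reactant at its lowest located minimum, in free energy (low modes after Grimme, 1 atm) at ωB97M-V/def2-TZVP//B3LYP-D3(BJ)/def2-SVP in the gas phase. In that treatment, going from electronic energy to free energy (low modes after Grimme, 1 atm) at B3LYP-D3(BJ)/def2-SVP in the gas phase moves the barrier, counted from the reactant at its lowest located minimum, by 0.5 kcal/mol: the two values count as about the same. Its counterpart at the other standard state is a barrier that comes to 43.0 kcal/mol above the reactant at its lowest located minimum, in free energy (low modes after Grimme, 1 M) at ωB97M-V/def2-TZVP//B3LYP-D3(BJ)/def2-SVP in the gas phase.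

From where else can the count begin? A starting point of its own lies at the reactant end of the path, and from there the step has a barrier that comes to 39.4 kcal/mol above the minimum at the reactant end of the path, in electronic energy at ωB97M-V/def2-TZVP//B3LYP-D3(BJ)/def2-SVP in the gas phase.

Where does the step lead? The path ends with a 3.5 kcal/mol reaction energy between the minima at the two ends of the path, in electronic energy at ωB97M-V/def2-TZVP//B3LYP-D3(BJ)/def2-SVP in the gas phase. The step also shows a 3.5 kcal/mol reaction energy between the minima at the two ends of the path, in electronic energy at B3LYP-D3(BJ)/def2-SVP in the gas phase.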